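`CC(C)[C:8](=O)[NH:2][CH3:9]`

Carbonyl carbon C8 carries the isopropyl group and the carbonyl oxygen, and its third neighbour is N2. N2 has one hydrogen of its own and a methyl group, C9, and H9 is one of the three hydrogens on that methyl carbon. That's the amide `CC(C)[C:8](=O)[NH:2][CH3:9]`: neutral, open-chain, one molecule and no partner. Drawn as a reaction: `CC(C)[C:8](=O)[NH:2][CH3:9]>>[NH:2]=[CH2:9].CC(C)[CH:8]=O`. By its class are meant the steps of two public data sets, computed anew, that share its pattern of bonds formed, broken and changed in order between the same elements.

Notes on the step itself. One molecule on the left, two on the right, and no added reagent anywhere in the drawing. Start at the methyl end: C9-H9 breaks. H9 does not end up on the nitrogen next door: C8-H9 forms. C8 and C9 are both bonded to N2, so H9 lands on an atom two bonds away from C9, across the nitrogen. On the other side of N2, N2-C8 breaks, and that is the amide bond itself. C9-N2 rises to a double bond. Count for later: one bond forms, two break, one changes order. N2 keeps its own hydrogen in the drawing, and the oxygen and the isopropyl group stay on C8. At the saddle point the reacting atoms form a ring of four atoms: C8, N2, C9 and H9.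

New on the right: `[CH2:9]=[NH:2]`, methanimine, with a carbon-nitrogen double bond, C9 now bearing two hydrogens and N2 one; and `CC(C)[CH:8]=O`, isobutyraldehyde, where C8 now bears the former H9 as an aldehyde carbon.

On geometries from B3LYP-D3(BJ)/def2-SVP throughout: electronic energies in the gas phase, with barriers from the minimum at the reactant end of the path. -0.9 kcal/mol: by so much this step's barrier moves from B3LYP/def2-SVP, 94.0 kcal/mol, to B3LYP-D3(BJ)/def2-SVP, 93.1 kcal/mol. The 86 steps of its class computed alike show -0.3 kcal/mol in the median for that change, eight of ten between -0.7 kcal/mol and +0.2 kcal/mol: this step lies under the lower end of that span. Between B3LYP/def2-SVP and B3LYP-D3(BJ)/def2-SVP the class's median move is small, -0.3 kcal/mol: on a next step of this class computed alike it is the allowance that counts: 0.5 kcal/mol around the barrier at B3LYP/def2-SVP with the median added, as in eight of ten or more of these steps. This step's own sum, 93.7 kcal/mol, misses its barrier at B3LYP-D3(BJ)/def2-SVP by 0.6 kcal/mol: more than the allowance; without the median added the miss is 0.9 kcal/mol; this step is itself among the 86 steps counted.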